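`FC(F)[C:7]#[N+:4][S-:2].c1coc([C:1]2=[CH:6]CCC2)n1`

Study note on one ring-forming step, reading the drawing before any energy. C7 carries the difluoromethyl group and is bonded to N4, and N4 is bonded to the terminal sulfur S2. On the other partner, C1 bears the oxazole ring and is double-bonded to C6, which carries one hydrogen. Both alkene carbons belong to a cyclopentene ring. The reaction as drawn is `FC(F)[C:7]#[N+:4][S-:2].c1coc([C:1]2=[CH:6]CCC2)n1>>FC(F)[C:7]1=[N:4][S:2][C@:1]2(c3ncco3)CCC[C@H:6]12`.

As drawn, from left to right, this step is a 1,3-dipolar cycloaddition of a nitrile sulfide to an alkene.

C7-C6 and S2-C1 are the two new bonds, so a new ring closes, fused to the carbocycle.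

Before any numbers, here is the forecaster's case for the barrier. The forecaster reasoned that the dipole would bend readily. It judged the alkene to be an unactivated partner. The forecaster expected the new quaternary centre at C1 to add cost. Lost conjugation with the oxazole should add more. The forecaster expected only slight help from the difluoromethyl group.

For the end of the path, the forecaster expected a downhill reaction. It reasoned that two new sigma bonds would replace two pi bonds. The charge-separated dipole should end up as a neutral heterocycle. Lost oxazole conjugation would take back a portion of the gain.

Now the energies: barriers are counted from the separated molecules; unless something else is named they are given in electronic energy, in the gas phase, at ωB97M-V/def2-TZVP//B3LYP-D3(BJ)/def2-SVP.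

Bare electronic energy comes first, and the calculation finds a barrier in electronic energy above the separated molecules at ωB97M-V/def2-TZVP//B3LYP-D3(BJ)/def2-SVP in the gas phase that comes to 4.3 kcal/mol. The blind forecast of 15.0 kcal/mol for the barrier in electronic energy above the separated molecules at ωB97M-V/def2-TZVP//B3LYP-D3(BJ)/def2-SVP in the gas phase came out 10.7 kcal/mol too high.

Zero-point energy is the next kind, giving a barrier in electronic energy with zero-point energy above the separated molecules at ωB97M-V/def2-TZVP//B3LYP-D3(BJ)/def2-SVP in the gas phase that comes to 5.1 kcal/mol. Going from electronic energy to electronic energy with zero-point energy at B3LYP-D3(BJ)/def2-SVP in the gas phase moves the barrier, counted from the separated molecules, by 0.8 kcal/mol, which counts as about the same.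

The enthalpy of activation is the heat content of the saddle point minus that of the separated molecules, so it adds thermal energy and a pressure-volume term to the zero-point picture.

In enthalpy the step has a barrier in enthalpy above the separated molecules at ωB97M-V/def2-TZVP//B3LYP-D3(BJ)/def2-SVP in the gas phase that comes to 4.8 kcal/mol. Going from electronic energy to enthalpy at B3LYP-D3(BJ)/def2-SVP in the gas phase moves the barrier, counted from the separated molecules, by 0.5 kcal/mol, which counts as about the same.

Free energy comes next, where the saddle point stands at a barrier in free energy (harmonic, 1 atm) above the separated molecules at ωB97M-V/def2-TZVP//B3LYP-D3(BJ)/def2-SVP in the gas phase that comes to 18.3 kcal/mol. Going from electronic energy to free energy (harmonic, 1 atm) at B3LYP-D3(BJ)/def2-SVP in the gas phase raises the barrier, counted from the separated molecules, by 14.0 kcal/mol.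

Switching to the low-mode treatment brings a barrier in free energy (low modes after Grimme, 1 atm) above the separated molecules at ωB97M-V/def2-TZVP//B3LYP-D3(BJ)/def2-SVP in the gas phase that comes to 19.2 kcal/mol. Changing the standard state on the harmonic numbers brings a barrier in free energy (harmonic, 1 M) above the separated molecules at ωB97M-V/def2-TZVP//B3LYP-D3(BJ)/def2-SVP in the gas phase that comes to 16.4 kcal/mol. With the low-mode treatment in place, that change brings a barrier in free energy (low modes after Grimme, 1 M) above the separated molecules at ωB97M-V/def2-TZVP//B3LYP-D3(BJ)/def2-SVP in the gas phase that comes to 17.3 kcal/mol. Going from electronic energy to free energy (low modes after Grimme, 1 M) at B3LYP-D3(BJ)/def2-SVP in the gas phase raises the barrier, counted from the separated molecules, by 13.0 kcal/mol.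

Now the place the step leads to. The path ends with a reaction energy of -53.9 kcal/mol in electronic energy between the minima at the two ends of the path at ωB97M-V/def2-TZVP//B3LYP-D3(BJ)/def2-SVP in the gas phase. Its geometry level has a reaction energy of -42.6 kcal/mol in electronic energy between the minima at the two ends of the path at B3LYP-D3(BJ)/def2-SVP in the gas phase. The separated sides show a reaction energy of -59.3 kcal/mol in electronic energy between the separate, relaxed molecules of the two sides at ωB97M-V/def2-TZVP//B3LYP-D3(BJ)/def2-SVP in the gas phase. The blind forecast of -45.0 kcal/mol for the reaction energy in electronic energy between the separate, relaxed molecules of the two sides at ωB97M-V/def2-TZVP//B3LYP-D3(BJ)/def2-SVP in the gas phase came out 14.3 kcal/mol too high.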